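Study notes, nitrone step. Read the drawn structures before anything else. The nitrone `C/[CH:5]=[N+:8](/C)[O-:2]` has a methyl group and one hydrogen on C5, a methyl group and the positive charge on N8, and the negative charge on O2. C5 and O2 are the two ends of the dipole, with N8 between them. The alkene `FC(F)[C:7]1=[CH:4]CCC1` has a difluoromethyl group on C7 and one hydrogen on C4, and C7 carries no hydrogen at all. The ring of that alkene has five carbons.

The partners go to the product like this: `C/[CH:5]=[N+:8](/C)[O-:2].FC(F)[C:7]1=[CH:4]CCC1>>C[C@H:5]1[N:8](C)[O:2][C@@H:4]2CCC[C@:7]12C(F)F`. The step drawn here, read from left to right, is a 1,3-dipolar cycloaddition of a nitrone to an alkene. The ring that holds the reacting double bond sits under the dipole's middle atom, and the group on that ring's reacting carbon points away from that atom.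

Comparing both sides of the arrow, two bonds form: C5-C7 and O2-C4. C7-C4 drops to a single bond, and C5-N8 drops to a single bond as well. N8 and O2 stay joined, and the formal charges are gone on the right-hand side. C7 now has four carbon neighbours, one of them the carbon of the difluoromethyl group. C4 keeps its hydrogen and has O2 as a new neighbour, and C5 keeps its methyl group and its hydrogen. The product `C[C@H]1N(C)O[C@@H]2CCC[C@@]21C(F)F` has two five-membered rings sharing an edge, one of them with a nitrogen and an oxygen side by side.

Conventions for what comes: the level is B3LYP-D3(BJ)/def2-SVP in the gas phase, the energies are given in electronic energy and a barrier is counted from the complex of the two partners, unless something else is named. Also, the bond orders are of Wiberg's kind, in the IAO basis.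

For the atom pairs C5 with C7 and O2 with C4, at 2% of the stretch of the path in which the bonds change, the electronic energy at B3LYP-D3(BJ)/def2-SVP in the gas phase is 9.1 kcal/mol above the complex of the two partners, with C5-C7 at 2.83 Å (bond order 0.04), O2-C4 at 2.53 Å (0.06).

Where does the transition state lie? The transition state lies at 52% of the stretch of the path in which the bonds change. What do the bond changes say about its position? Judged by how far the bond changes have come, the transition state is early. How high is the barrier at that saddle point? The calculation gives a barrier that comes to 21.3 kcal/mol above the complex of the two partners, in electronic energy at B3LYP-D3(BJ)/def2-SVP in the gas phase. Right beside it stands a barrier that comes to 25.5 kcal/mol above the complex of the two partners, in electronic energy at ωB97M-V/def2-TZVP//B3LYP-D3(BJ)/def2-SVP in the gas phase.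

Now C5-C7 and O2-C4 again: at 77% of the stretch of the path in which the bonds change, the electronic energy at B3LYP-D3(BJ)/def2-SVP in the gas phase is 11.5 kcal/mol above the complex of the two partners, with C5-C7 at 1.90 Å (bond order 0.73), O2-C4 at 1.78 Å (0.70). The point at 77% of that stretch is not the path's end: its energy stands 29.5 kcal/mol above the minimum at the product end of the path. The step has a reaction energy that comes to -18.0 kcal/mol between the minima at the two ends of the path, in electronic energy at B3LYP-D3(BJ)/def2-SVP in the gas phase.

Do C5-C7 and O2-C4 change together, or one after the other? Along the path O2-C4 and C5-C7 change together. At the transition state, which of O2-C4 and C5-C7 has come further? At the transition state, O2-C4 and C5-C7 are about equally far along.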